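In `Brc1ccc([C:7]#[N+:1][N-:3][C:8](c2ccccc2)=[O:4])cc1>>Brc1ccc(-[c:7]2[o:4][c:8](-c3ccccc3)[n:3][n:1]2)cc1` the bond to be made is C7-O4, and no bond is drawn as broken outright. The step drawn here, read from left to right, is a ring closure of an N-acyl nitrile imine to a 1,3,4-oxadiazole. The reactant is an open chain of five atoms, C7, N1, N3, C8 and O4, with C7 and O4 as its two ends. C7 carries a para-bromophenyl group, with the bromine para to the ring carbon attached to C7, and is triply bonded to N1. N1 bears the formal positive charge. N3, bonded to N1 and to C8, bears the formal negative charge. C8 carries an unsubstituted phenyl group and is doubly bonded to O4, making a benzoyl group on N3. Neither C7 nor C8 carries a hydrogen. The new bond joins the two ends of the chain and gives a neutral, five-membered ring with no formal charges. In the Kekulé drawing of the product, C8-O4 drops to a single bond, and N3-C8 rises to a double bond. C7-N1 is drawn triple in the reactant and double in the product. O4 has one bonded neighbour in the reactant and two in the product, C8 and C7. C7 has two bonded neighbours in the reactant and three in the product. The zero of every barrier is the reactant at its lowest located minimum; the geometries are those optimised in the gas phase, and a solvent model enters by single-point energies on them; every barrier here is an electronic energy at B3LYP-D3(BJ)/def2-SVP. This step's barrier is 6.3 kcal/mol in the gas phase and 7.3 kcal/mol in a conductor-like polarizable continuum model of toluene, and the shift is +1.0 kcal/mol. Among the steps counted for the class, 134 in all, the barrier shifts by a median of +0.8 kcal/mol, in eight of ten steps by +0.3 kcal/mol to +1.0 kcal/mol; this step belongs to those counted and lies at the upper edge of that span. When a further step of the class is taken up, the barrier in the gas phase plus 0.8 kcal/mol serves as the estimate of the one in the conductor-like model of toluene, the margin being 0.5 kcal/mol, the span's greatest distance from the median; the margin takes up the spread of the shift: how near a continuum model comes to a real solvent is another matter; the margin of this class is larger than half of its median shift (0.5 kcal/mol against 0.8 kcal/mol): in eight of ten counted steps the barrier shifts the same way, by +0.3 kcal/mol at one end and +1.0 kcal/mol at the other. Carried out on this step, the rule gives 6.3 kcal/mol plus 0.8 kcal/mol, that is 7.1 kcal/mol; computed in the conductor-like model of toluene, the barrier is 7.3 kcal/mol, so that 0.2 kcal/mol lies between the two, inside the margin; with nothing added the gap would be 1.0 kcal/mol.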